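In `C[B:1](C)[C@@H:2]1[CH:3]=[CH:9][CH:5]=[C:8]1c1ccccc1>>C[B:1](C)[C@H:3]1[CH:2]=[C:8](c2ccccc2)[CH:5]=[CH:9]1`, B1-C3 has to form and B1-C2 has to break. As drawn, from left to right, this step is a [1,5]-sigmatropic shift of a boryl group around a cyclopentadiene ring.

What is the reactant? It is one neutral molecule built on a ring of five carbons, C2, C3, C9, C5 and C8, joined in that sequence, with C8 bonded back to C2. C3-C9 and C5-C8 are drawn as double bonds, and C2-C8 and C9-C5 as single bonds.

What sits on each ring atom? C2 is the saturated carbon of the ring, and it bears one hydrogen and B1. B1 bears two methyl groups, so the boron has three carbon neighbours and no formal charge. C3, C9 and C5 each bear one hydrogen. C8 bears a phenyl group and no hydrogen.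

Where does the boron end up? C2 has two neighbours in the ring, C3 and C8. The new bond to B1 is at C3, the neighbour that bears a hydrogen, and the phenyl-bearing C8 stays free of boron. Every hydrogen stays on its carbon, the two methyl groups stay on B1, and the phenyl group stays on C8.

What becomes of the double bonds? Four ring bonds change their drawn order in this step. C3-C9 drops to a single bond, and C5-C8 drops to a single bond. C2-C8 rises to a double bond, and C9-C5 rises to a double bond.

What is new in the product? C3 is now the saturated ring carbon, with one hydrogen and B1, and C8 now has its double bond to C2. C2 stands between the phenyl-bearing carbon and the boron-bearing carbon.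

Both barriers count from the reactant at its lowest located minimum, at B3LYP-D3(BJ)/def2-SVP, with geometries and harmonic frequencies of that level, as an ideal gas at 298.15 K and 1 atm; in this class one molecule passes through the saddle point. The Gibbs free energy of activation is the electronic barrier plus the changes in zero-point energy and thermal enthalpy, plus the entropy term, which is minus the temperature times the change in entropy. A correction of +0.7 kcal/mol leads from 4.6 kcal/mol in electronic energy to 5.3 kcal/mol in free energy. One molecule keeps its translation and nearly all its rotation: the entropy term alone comes to +1.4 kcal/mol. In the 46 reactions counted for this class the median correction is +0.8 kcal/mol, four in five from +0.3 kcal/mol to +1.2 kcal/mol; here it lies inside that range. Adding 0.8 kcal/mol to the electronic barrier of each of these reactions gave the one in free energy to within 0.5 kcal/mol in at least four cases in five: the margin to keep. This reaction's own sum, 5.4 kcal/mol, misses the computed 5.3 kcal/mol by 0.1 kcal/mol: inside the margin.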